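Frontier orbitals are where I start, and the two molecules need names for that: partner A is `CC(=O)[c:7]1nc[cH:5][n:2][n:6]1`, which bears N2, C5, N6 and C7, and partner B is `[CH:4]#[C:1]CCC(=O)OC`, which bears C1 and C4. For partner A, the calculation has the HOMO of partner A at -6.7 eV at B3LYP-D3(BJ)/def2-SVP and the LUMO of partner A at -2.6 eV at B3LYP-D3(BJ)/def2-SVP. Partner B comes with the HOMO of partner B at -7.3 eV at B3LYP-D3(BJ)/def2-SVP and the LUMO of partner B at 0.1 eV at B3LYP-D3(BJ)/def2-SVP. Which pairing of filled and empty orbitals has the narrower spacing? The gap from the HOMO of partner B to the LUMO of partner A at B3LYP-D3(BJ)/def2-SVP, 4.7 eV, is smaller than the gap from the HOMO of partner A to the LUMO of partner B at B3LYP-D3(BJ)/def2-SVP, 6.8 eV.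

Now the chemistry on the page: `CC(=O)[c:7]1nc[cH:5][n:2][n:6]1.COC(=O)CC[C:1]#[CH:4]>>COC(=O)CC[c:1]1[cH:5]cn[c:7](C(C)=O)[cH:4]1.[N:2]#[N:6]`. The step drawn here, read from left to right, is a Diels-Alder reaction of a triazine or pyridazine with an alkyne in which dinitrogen leaves in the same kinetic step. From the saddle point the path followed at this level leads down to the aromatic ring and dinitrogen and passes the bicyclic adduct's geometry without stopping at a minimum.

Reading the drawing, the two alkyne carbons have to bond to opposite corners of the six-membered ring of partner A. C7-C4 and C5-C1 are the new bonds, while C7-N6 and N2-C5 break. N2 and N6 stay joined and leave as dinitrogen. C7 carries the acetyl group, and C5 carries a hydrogen. On the alkyne, C4 carries a hydrogen and C1 carries the chain ending in the ester group. With the substituents placed this way, what does the saddle point look like? How far have the ring bonds gone, and how far have the new bonds come?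

The optimised saddle point has C7-C4 at 2.10 Å and C5-C1 at 2.24 Å and C7-N6 at 1.39 Å and N2-C5 at 1.37 Å at the transition state. For comparison, the starting ring has a C7-N6 distance of 1.34 Å at the reactant end of the path and an N2-C5 distance of 1.33 Å. To put progress on a scale, charges are IAO charges and bond orders are Wiberg bond orders in the IAO basis, at B3LYP-D3(BJ)/def2-SVP. C7-C4 has made 27% of its change in bond order at the transition state, and C5-C1 has made 22% of its change in bond order. For the ring bonds, C7-N6 has made 16% of its change in bond order, and N2-C5 has made 13% of its change in bond order. The four forming and breaking bonds have made 20% of their change in bond order on average, and this is an early transition state. As for the sequence, along the path C7-N6 lags behind C7-C4, and along the path N2-C5 lags behind C5-C1. The path runs in two stages through a single transition state, with no minimum between them.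

Which way has charge moved by this point? Partner B has given up 0.09 e of charge at the transition state, and partner A has taken up 0.09 e of charge at the transition state. What motion carries the system over the top? The saddle point has a single imaginary frequency of 494i cm-1, and of the stretching of the four forming and breaking bonds in the imaginary mode, C7-C4 makes up 52%. In the same mode, of the stretching of the four forming and breaking bonds in the imaginary mode, C5-C1 makes up 45%.

Now for the height of the climb: unless the sentence names something else, read every energy as electronic energy at PBE0-D3(BJ)/def2-SVP on geometries from B3LYP-D3(BJ)/def2-SVP in the gas phase and every barrier as measured from the complex of the two partners. The calculation gives a barrier of 24.4 kcal/mol above the complex of the two partners, in electronic energy at PBE0-D3(BJ)/def2-SVP//B3LYP-D3(BJ)/def2-SVP in the gas phase. What does it cost to bend each partner into shape? The electronic distortion energy of partner A at B3LYP-D3(BJ)/def2-SVP in the gas phase, 27.0 kcal/mol, is larger than that of partner B, 13.6 kcal/mol. Against that cost stands an electronic interaction energy of -23.9 kcal/mol between the two distorted partners at the transition state at B3LYP-D3(BJ)/def2-SVP in the gas phase.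

Where does the step end, once the new ring has formed and dinitrogen has gone? Its end point comes with a reaction energy of -99.9 kcal/mol between the minima at the two ends of the path, in electronic energy at PBE0-D3(BJ)/def2-SVP//B3LYP-D3(BJ)/def2-SVP in the gas phase.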